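The question is how high the barrier of the step below stands, and how far that number differs from one level of theory to another.

In `COC(OC)/[C:4]([CH:5]=[CH2:3])=[CH:9]/[CH:8]=[C:2]=O>>COC(OC)[C:4]1=[CH:5][CH2:3][C:2](=O)[CH:8]=[CH:9]1`, the dimethoxymethyl group sits on C4, one of the inner atoms of the chain, and C5 next to it carries the terminal methylene carbon C3. At the other end of the chain, C2 bears the oxygen and is doubly bonded to C8. C8 is joined to C9, and C9 is doubly bonded to C4. The atoms C2 and C3 are the two ends of this chain of six carbons, so a new bond between them closes a ring of six atoms. C5-C3 drops to a single bond, C2-C8 drops to a single bond, and C9-C4 drops to a single bond. C8-C9 rises to a double bond, and C4-C5 rises to a double bond.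

As drawn, from left to right, this step is a six-electron ring closure of a dienylketene to a cyclohexa-2,4-dienone.

The saddle point and the minima on both sides were optimised at B3LYP-D3(BJ)/def2-SVP, and the other two levels are single points on those geometries. How high does the saddle point stand above the reactant? What do the other two levels give for that same saddle point, and for the two sides of the step?

For the energies, the level is B3LYP-D3(BJ)/def2-SVP in the gas phase and the energies are given in electronic energy, unless something else is named; a barrier is counted from the reactant at its lowest located minimum. The closure of the ring has a 10.9 kcal/mol barrier in electronic energy above the reactant at its lowest located minimum at B3LYP-D3(BJ)/def2-SVP in the gas phase. The first single point on those geometries yields an 11.8 kcal/mol barrier in electronic energy above the reactant at its lowest located minimum at B3LYP-D3(BJ)/def2-TZVP//B3LYP-D3(BJ)/def2-SVP in the gas phase. The second single point comes out at a 13.8 kcal/mol barrier in electronic energy above the reactant at its lowest located minimum at M06-2X/6-311+G(d,p)//B3LYP-D3(BJ)/def2-SVP in the gas phase.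

Now the two sides of the step, the open chain and the ring. From the optimised minima the calculation obtains a reaction energy of -24.1 kcal/mol in electronic energy between the separate, relaxed molecules of the two sides at B3LYP-D3(BJ)/def2-SVP in the gas phase. The first single point stands at a reaction energy of -21.7 kcal/mol in electronic energy between the separate, relaxed molecules of the two sides at B3LYP-D3(BJ)/def2-TZVP//B3LYP-D3(BJ)/def2-SVP in the gas phase. For the second single point, the step has a reaction energy of -23.8 kcal/mol in electronic energy between the separate, relaxed molecules of the two sides at M06-2X/6-311+G(d,p)//B3LYP-D3(BJ)/def2-SVP in the gas phase.

How far does each single point stand from the barrier at the geometry's own level? Taking the levels in the same order, in electronic energy in the gas phase, the change from B3LYP-D3(BJ)/def2-SVP to B3LYP-D3(BJ)/def2-TZVP//B3LYP-D3(BJ)/def2-SVP moves the barrier, counted from the reactant at its lowest located minimum, by 0.8 kcal/mol, which counts as about the same. For the second single point, in electronic energy in the gas phase, the change from B3LYP-D3(BJ)/def2-SVP to M06-2X/6-311+G(d,p)//B3LYP-D3(BJ)/def2-SVP raises the barrier, counted from the reactant at its lowest located minimum, by 2.8 kcal/mol.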